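`C[Si](C)(C)C[C:3]#[CH:6].C[S:2][OH:5]`

What does changing the group on C3 of the alkyne do to this reaction, and where does the change show at the transition state?

Let us begin with what stays the same. Both reactions use the same partner, `CSO`, and both add it across a terminal alkyne. Drawn with labels for one member, the reaction is `C[Si](C)(C)C[C:3]#[CH:6].C[S:2][OH:5]>>C[Si](C)(C)C[C:3](=[CH2:6])[S@@:2](C)=[O:5]`. In both, two bonds form, C6-H5 and C3-S2, and O5-H5 breaks. H5 moves from O5 to the terminal carbon C6, and S2 attaches to C3.

Now the change. It sits directly on C3, an atom that gains a bond. The alkyne `C#CC[Si](C)(C)C` carries a (trimethylsilyl)methyl group there, and the alkyne `C#CC1OCCO1` carries a 1,3-dioxolan-2-yl group. Everything else is identical. That leaves us some questions. What happens to the barrier? What happens to each bond at the transition state? Where does the step end?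

Take the barrier to begin with, and note the convention for energies: unless something else is named, an energy here is an electronic energy at ωB97M-V/def2-TZVP on geometries from B3LYP-D3(BJ)/def2-SVP in the gas phase and a barrier is counted from the complex of the two partners. In the calculation, going from the (trimethylsilyl)methyl member to the 1,3-dioxolan-2-yl member lowers the barrier in electronic energy above the complex of the two partners at ωB97M-V/def2-TZVP//B3LYP-D3(BJ)/def2-SVP in the gas phase by 5.8 kcal/mol, from 21.0 kcal/mol to 15.2 kcal/mol.

Now look at each transition state, one bond at a time. The group stands on C3, and the bond that C3 gains is C3-S2. C3-S2 at the transition state of the 1,3-dioxolan-2-yl member, 2.32 Å, is shorter than that bond at the transition state of the (trimethylsilyl)methyl member, 2.40 Å.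

The next bond to ask about is the one that releases the hydrogen. O5-H5 at the transition state of the 1,3-dioxolan-2-yl member, 1.09 Å, is shorter than that bond at the transition state of the (trimethylsilyl)methyl member, 1.17 Å. Then follow H5 to where it is going. C6-H5 at the transition state of the 1,3-dioxolan-2-yl member, 1.57 Å, is longer than that bond at the transition state of the (trimethylsilyl)methyl member, 1.43 Å.

How far has each bond come within its own member? A word on terms before we go on: by bond order is meant the Wiberg bond order in the IAO basis, by charge the IAO charge, at B3LYP-D3(BJ)/def2-SVP. For the (trimethylsilyl)methyl group, at the transition state of the (trimethylsilyl)methyl member, O5-H5 and C6-H5 are about equally far along. Turning to the 1,3-dioxolan-2-yl group, at the transition state of the 1,3-dioxolan-2-yl member, C6-H5 is less advanced than C3-S2, and at the transition state of the 1,3-dioxolan-2-yl member, C3-S2 is further along than O5-H5. As for the hydrogen's two bonds, O5-H5 and C6-H5 are about equally far along at the transition state of the 1,3-dioxolan-2-yl member.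

What about the charges on the reacting atoms? Start at the substituted carbon: the charge on C3 at the transition state of the (trimethylsilyl)methyl member, -0.01 e, is more positive than that at the transition state of the 1,3-dioxolan-2-yl member, -0.09 e. At the terminal carbon, the charge on C6 at the transition state of the (trimethylsilyl)methyl member, -0.38 e, is more negative than that at the transition state of the 1,3-dioxolan-2-yl member, -0.35 e. For the migrating hydrogen, the charge on H5 at the transition state of the (trimethylsilyl)methyl member, 0.25 e, is more negative than that at the transition state of the 1,3-dioxolan-2-yl member, 0.28 e. On the oxygen, the charge on O5 at the transition state of the (trimethylsilyl)methyl member, -0.67 e, and that at the transition state of the 1,3-dioxolan-2-yl member, -0.66 e, are about the same.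

Where does each saddle point lie along its path? Here the transition state of the (trimethylsilyl)methyl member is central, and the transition state of the 1,3-dioxolan-2-yl member is early.

Where does the step end? The calculation places the reaction energy in electronic energy between the minima at the two ends of the path at ωB97M-V/def2-TZVP//B3LYP-D3(BJ)/def2-SVP in the gas phase for the 1,3-dioxolan-2-yl member, -28.4 kcal/mol, is lower than that for the (trimethylsilyl)methyl member, -22.6 kcal/mol.

And does the C6-H5 distance at the transition state go with the barrier in this pair?

In this pair the lower barrier in electronic energy above the complex of the two partners at ωB97M-V/def2-TZVP//B3LYP-D3(BJ)/def2-SVP in the gas phase goes with the longer C6-H5 distance at the transition state.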